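`CC(=O)O/[CH:8]=[CH:6]/[CH:1]=[CH2:3].c1cc(C[CH:9]=[O:5])co1`

The bonds to be made are C3-C9 and C8-O5, in `CC(=O)O/[CH:8]=[CH:6]/[CH:1]=[CH2:3].c1cc(C[CH:9]=[O:5])co1>>CC(=O)O[C@H:8]1[CH:6]=[CH:1][CH2:3][C@H:9](Cc2ccoc2)[O:5]1`. C9-O5 drops to a single bond, C3-C1 drops to a single bond, C6-C8 drops to a single bond, and C1-C6 rises to a double bond. As drawn, from left to right, this step is a hetero-Diels-Alder reaction of a diene with a heterodienophile. The acetoxy group stands on C8, and the furan ring stands on the methylene carbon next to C9. In the product, C8, C6, C1, C3, C9 and O5 make a ring of six atoms.

At the saddle point the reacting atoms form a ring of six atoms, and the shape is exo. The saddle point and the minima on both sides were optimised at B3LYP-D3(BJ)/def2-SVP in the gas phase; every other level here is a single point on those geometries. How high is the barrier to this saddle point? And what does each other level do to that number? For all that comes next, unless the sentence names something else, read every energy as electronic energy at B3LYP-D3(BJ)/def2-SVP in the gas phase and every barrier as measured from the separated molecules.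

To begin with the dispersion term, at B3LYP-D3(BJ)/def2-SVP, in electronic energy, the D3(BJ) dispersion term lowers the barrier, counted from the separated molecules, by 10.0 kcal/mol. With the dispersion term kept and another basis set in use, set against B3LYP-D3(BJ)/def2-SVP, B3LYP-D3(BJ)/def2-TZVP//B3LYP-D3(BJ)/def2-SVP raises the barrier, counted from the separated molecules, by 4.6 kcal/mol; both barriers are in electronic energy in the gas phase. With the dispersion term left out and another basis set again, set against B3LYP-D3(BJ)/def2-SVP, B3LYP/6-31G(d)//B3LYP-D3(BJ)/def2-SVP raises the barrier, counted from the separated molecules, by 9.1 kcal/mol; both barriers are in electronic energy in the gas phase. Two further levels remain, and for the first of them, set against B3LYP-D3(BJ)/def2-SVP, M06-2X/6-31G(d)//B3LYP-D3(BJ)/def2-SVP raises the barrier, counted from the separated molecules, by 2.0 kcal/mol; both barriers are in electronic energy in the gas phase. For the second, set against B3LYP-D3(BJ)/def2-SVP, ωB97X-D/def2-SVP//B3LYP-D3(BJ)/def2-SVP raises the barrier, counted from the separated molecules, by 3.2 kcal/mol; both barriers are in electronic energy in the gas phase.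

The barriers themselves start from the geometry's own level, which has a barrier that comes to 14.0 kcal/mol in electronic energy above the separated molecules at B3LYP-D3(BJ)/def2-SVP in the gas phase. With the dispersion term left out, the saddle point has a barrier that comes to 24.0 kcal/mol in electronic energy above the separated molecules at B3LYP/def2-SVP//B3LYP-D3(BJ)/def2-SVP in the gas phase. Next in the series stands a barrier that comes to 18.6 kcal/mol in electronic energy above the separated molecules at B3LYP-D3(BJ)/def2-TZVP//B3LYP-D3(BJ)/def2-SVP in the gas phase. Then comes a barrier that comes to 23.1 kcal/mol in electronic energy above the separated molecules at B3LYP/6-31G(d)//B3LYP-D3(BJ)/def2-SVP in the gas phase. Of the two further levels, one brings a barrier that comes to 16.0 kcal/mol in electronic energy above the separated molecules at M06-2X/6-31G(d)//B3LYP-D3(BJ)/def2-SVP in the gas phase. The other brings a barrier that comes to 17.2 kcal/mol in electronic energy above the separated molecules at ωB97X-D/def2-SVP//B3LYP-D3(BJ)/def2-SVP in the gas phase.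

Now the reaction energies, in the same order of levels. The geometry's own level has a reaction energy of -33.4 kcal/mol in electronic energy between the separate, relaxed molecules of the two sides at B3LYP-D3(BJ)/def2-SVP in the gas phase. With the dispersion term left out, the step has a reaction energy of -24.4 kcal/mol in electronic energy between the separate, relaxed molecules of the two sides at B3LYP/def2-SVP//B3LYP-D3(BJ)/def2-SVP in the gas phase. Next in the series stands a reaction energy of -26.3 kcal/mol in electronic energy between the separate, relaxed molecules of the two sides at B3LYP-D3(BJ)/def2-TZVP//B3LYP-D3(BJ)/def2-SVP in the gas phase. Then comes a reaction energy of -25.1 kcal/mol in electronic energy between the separate, relaxed molecules of the two sides at B3LYP/6-31G(d)//B3LYP-D3(BJ)/def2-SVP in the gas phase. The two further levels close the series with a reaction energy of -40.5 kcal/mol in electronic energy between the separate, relaxed molecules of the two sides at M06-2X/6-31G(d)//B3LYP-D3(BJ)/def2-SVP in the gas phase and with a reaction energy of -39.4 kcal/mol in electronic energy between the separate, relaxed molecules of the two sides at ωB97X-D/def2-SVP//B3LYP-D3(BJ)/def2-SVP in the gas phase. Outside that comparison, ωB97M-V/def2-TZVP, which benchmarks usually find more accurate, gives this step a barrier of 19.5 kcal/mol and a reaction energy of -35.6 kcal/mol on the same geometries.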